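Two bonds have to be made in `COC(=O)[C:8](C)=[N+:4]=[N-:7].CC(C)C[C:5]#[CH:3]>>COC(=O)[C@@:8]1(C)[N:4]=[N:7][CH:3]=[C:5]1CC(C)C`: C8-C5, between the diazo carbon and the internal alkyne carbon, and N7-C3, between the terminal nitrogen and the alkyne carbon that carries hydrogen. None is drawn as broken outright, yet C8-N4 drops to a single bond and the triple bond C5-C3 becomes a double bond. C8 keeps its methyl and ester groups, and C5 keeps the isobutyl group. The product holds a five-membered ring of C8, N4, N7, C3 and C5. The step drawn here, read from left to right, is a 1,3-dipolar cycloaddition of a diazo compound to an alkyne. How high is the barrier of this step? From which starting point is it counted, and what happens to the number when the method or the medium changes?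

In what follows, unless something else is named, barriers are counted from the separated molecules and given in electronic energy, in the gas phase, at ωB97M-V/def2-TZVP//B3LYP-D3(BJ)/def2-SVP. The calculation gives a barrier of 17.8 kcal/mol at ωB97M-V/def2-TZVP//B3LYP-D3(BJ)/def2-SVP in the gas phase, in electronic energy, above the separated molecules. The two partners also form a complex on the way to the saddle point, and this minimum is a second possible zero. This zero yields a barrier of 23.8 kcal/mol at ωB97M-V/def2-TZVP//B3LYP-D3(BJ)/def2-SVP in the gas phase, in electronic energy, above the complex of the two partners. The two zeros can also be set apart at the level of the geometries. Counted from the complex of the two partners the barrier in electronic energy at B3LYP-D3(BJ)/def2-SVP in the gas phase is 8.0 kcal/mol higher than counted from the separated molecules. One caution: in a basis of this size each partner borrows the other's basis functions once the two are close, which lowers the complex and the transition state by a few kcal/mol against the separated molecules (basis-set superposition).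

The second variable is the method, with the structures held fixed. Level after level on the same structures (the saddle point and the minima on both sides, from B3LYP-D3(BJ)/def2-SVP), the barrier in electronic energy above the separated molecules in the gas phase reads 13.4 kcal/mol at B3LYP-D3(BJ)/def2-SVP, 11.8 kcal/mol at B3LYP-D3(BJ)/6-31G(d), 16.2 kcal/mol at PBE0-D3(BJ)/def2-TZVP, 18.2 kcal/mol at ωB97X-D/6-311+G(d,p) and 17.8 kcal/mol at ωB97M-V/def2-TZVP. Each level also has its offset from the level of the geometries. One offset stays with the same functional: set against B3LYP-D3(BJ)/def2-SVP, B3LYP-D3(BJ)/6-31G(d)//B3LYP-D3(BJ)/def2-SVP lowers the barrier, counted from the separated molecules, by 1.6 kcal/mol; both barriers are in electronic energy in the gas phase. Another functional enters next: set against B3LYP-D3(BJ)/def2-SVP, PBE0-D3(BJ)/def2-TZVP//B3LYP-D3(BJ)/def2-SVP raises the barrier, counted from the separated molecules, by 2.8 kcal/mol; both barriers are in electronic energy in the gas phase. A third comes after it: set against B3LYP-D3(BJ)/def2-SVP, ωB97X-D/6-311+G(d,p)//B3LYP-D3(BJ)/def2-SVP raises the barrier, counted from the separated molecules, by 4.8 kcal/mol; both barriers are in electronic energy in the gas phase.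

The medium is varied last, with two continuum models for each of two solvents. The first solvent enters here: the barrier, counted from the separated molecules, rises by 1.2 kcal/mol on the way from the gas phase into a conductor-like polarizable continuum model of toluene, at B3LYP-D3(BJ)/def2-SVP, in electronic energy. Its other model comes next: the barrier, counted from the separated molecules, rises by 1.3 kcal/mol on the way from the gas phase into the SMD (solvation model based on density) continuum model of toluene, at B3LYP-D3(BJ)/def2-SVP, in electronic energy. The second solvent enters here: the barrier, counted from the separated molecules, rises by 2.1 kcal/mol on the way from the gas phase into a conductor-like polarizable continuum model of acetonitrile, at B3LYP-D3(BJ)/def2-SVP, in electronic energy. Its other model comes next: the barrier, counted from the separated molecules, rises by 1.7 kcal/mol on the way from the gas phase into the SMD (solvation model based on density) continuum model of acetonitrile, at B3LYP-D3(BJ)/def2-SVP, in electronic energy.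

The step has a -38.3 kcal/mol reaction energy at B3LYP-D3(BJ)/def2-SVP in the gas phase, in electronic energy, between the minima at the two ends of the path. The path shows a -43.1 kcal/mol reaction energy at ωB97M-V/def2-TZVP//B3LYP-D3(BJ)/def2-SVP in the gas phase, in electronic energy, between the minima at the two ends of the path.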